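Exam question: for the step `c1ccc([N+:1](=[CH2:2])[O-:9])cc1.C[Se][CH:3]=[CH2:7]>>C[Se][C@@H:3]1[O:9][N:1](c2ccccc2)[CH2:2][CH2:7]1`, how far does the barrier differ from one level of theory to the next?

Two bonds have to be made, C2-C7 and O9-C3. In the same step, C2-N1 drops to a single bond and C7-C3 drops to a single bond. C2 is the methylene carbon on N1, and O9 is the oxygen on N1, which also bears the phenyl ring. C3 bears the methylseleno group, and C7 is the terminal methylene carbon of the alkene. N1 carries a positive formal charge and O9 a negative one; both are neutral in the product. That product holds a five-membered ring of O9, N1, C2, C7 and C3.

As drawn, from left to right, this step is a 1,3-dipolar cycloaddition of a nitrone to an alkene.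

The saddle point and the minima on both sides were optimised at B3LYP-D3(BJ)/def2-SVP in the gas phase. The saddle point is endo, and its reacting atoms form a ring of five atoms. Each other level is a single point on those geometries: B3LYP/6-31G(d), then M06-2X/def2-TZVP. What does going to each of them do to the barrier? How high is the barrier at each level?

Unless something else is named, an energy here is an electronic energy at B3LYP-D3(BJ)/def2-SVP in the gas phase and a barrier is counted from the separated molecules.

Take the shifts in the order just named. For the first single point, set against B3LYP-D3(BJ)/def2-SVP, B3LYP/6-31G(d)//B3LYP-D3(BJ)/def2-SVP raises the barrier, counted from the separated molecules, by 8.7 kcal/mol; both barriers are in electronic energy in the gas phase. For the second single point, set against B3LYP-D3(BJ)/def2-SVP, M06-2X/def2-TZVP//B3LYP-D3(BJ)/def2-SVP raises the barrier, counted from the separated molecules, by 8.0 kcal/mol; both barriers are in electronic energy in the gas phase.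

Now the barriers themselves. The optimised saddle point carries a barrier that comes to 2.1 kcal/mol in electronic energy above the separated molecules at B3LYP-D3(BJ)/def2-SVP in the gas phase. The first single point yields a barrier that comes to 10.8 kcal/mol in electronic energy above the separated molecules at B3LYP/6-31G(d)//B3LYP-D3(BJ)/def2-SVP in the gas phase. The second single point yields a barrier that comes to 10.1 kcal/mol in electronic energy above the separated molecules at M06-2X/def2-TZVP//B3LYP-D3(BJ)/def2-SVP in the gas phase.

What lies between the two ends of the step? The optimised minima yield a reaction energy of -38.3 kcal/mol in electronic energy between the separate, relaxed molecules of the two sides at B3LYP-D3(BJ)/def2-SVP in the gas phase. The first single point yields a reaction energy of -31.9 kcal/mol in electronic energy between the separate, relaxed molecules of the two sides at B3LYP/6-31G(d)//B3LYP-D3(BJ)/def2-SVP in the gas phase. The second single point yields a reaction energy of -38.4 kcal/mol in electronic energy between the separate, relaxed molecules of the two sides at M06-2X/def2-TZVP//B3LYP-D3(BJ)/def2-SVP in the gas phase.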